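`C=CC[N+:8](=[CH2:9])[O-:4].CC(=O)N[CH:6]=[CH2:5]`

A ring of five reacting atoms at the saddle point, O4, N8, C9, C5 and C6, is the place to begin in this step: `C=CC[N+:8](=[CH2:9])[O-:4].CC(=O)N[CH:6]=[CH2:5]>>C=CC[N:8]1[CH2:9][CH2:5][C@H:6](NC(C)=O)[O:4]1`. The step drawn here, read from left to right, is a 1,3-dipolar cycloaddition of a nitrone to an alkene. The nitrone `C=CC[N+:8](=[CH2:9])[O-:4]` has N8 double-bonded to the methylene carbon C9 and single-bonded to O4; N8 carries the positive formal charge and an allyl group, and O4 carries the negative formal charge. The alkene `[CH2:5]=[CH:6]NC(C)=O` has a methylene end, C5, and a second carbon, C6, which bears one hydrogen and the acetamido group, attached through its nitrogen. Two bonds form: C9-C5 joins the two methylene carbons, and O4-C6 joins the nitrone oxygen to the substituted alkene carbon. C9-N8 drops to a single bond, and C5-C6 drops to a single bond. The saddle point is endo, with the acetamido group as the reference group. New in the product `C=CC[N:8]1[CH2:9][CH2:5][C@H:6](NC(C)=O)[O:4]1` is the neutral ring closed by C9-C5 and O4-C6, in which N8 bears the allyl group and C6 bears the acetamido group, O4 and one hydrogen at a stereocentre. In this class two molecules meet at the saddle point; level, geometries and harmonic frequencies: B3LYP-D3(BJ)/def2-SVP, gas phase; both barriers count from the separated molecules. Zero-point energy is what a molecule's vibrations keep at absolute zero; a barrier takes in its change from starting point to saddle point. This step has an electronic barrier of 4.8 kcal/mol; with zero-point energy it stands at 7.0 kcal/mol: a correction of +2.2 kcal/mol. 319 steps of the class are counted: their median correction is +1.6 kcal/mol, and four of five run from +1.2 kcal/mol to +1.9 kcal/mol; this step's correction lies over that range. With only the electronic barrier of a further step in hand: add 1.6 kcal/mol, keep 0.4 kcal/mol as margin; at least four of five counted steps lay inside. 4.8 kcal/mol plus 1.6 kcal/mol makes 6.4 kcal/mol; computed: 7.0 kcal/mol; the gap, 0.6 kcal/mol, lies outside the margin. This step's electronic barrier is better taken from ωB97M-V/def2-TZVP, which on the same geometries gives 11.9 kcal/mol.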